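Notes to self on `C/[CH:9]=[CH:6]\[CH2:7][O:1]/[CH:3]=[CH:5]/Br>>C[C@@H:9]([CH:6]=[CH2:7])[C@H:5](Br)[CH:3]=[O:1]`. Start with what sits where. C9 carries a methyl group and is joined to C6 by a cis double bond. C6 is joined to the methylene C7, which hangs on the ether oxygen O1. On the other side of O1 comes C3, double-bonded to C5, and C5 carries the bromine. So both carbons that have to meet, C5 and C9, bear a substituent. As drawn, C5-C9 forms and O1-C7 breaks. C3-O1 rises to a double bond, and so does C7-C6. C5-C3 drops to a single bond, and so does C6-C9. The reacting atoms form a ring of six atoms at the transition state, a chair. The product is the aldehyde `C=C[C@H](C)[C@H](Br)C=O`.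

The forecaster reasoned that the methyl group and the bromine on the two joining carbons would each add to the barrier of the unsubstituted parent. It thought that the bromine would also weaken the help from the oxygen lone pair. The forecaster argued that the cis double bond would put the methyl group in an axial-like place, and it expected a further cost from that. For the reaction energy the forecaster reasoned that the new carbon-oxygen double bond should pay for everything else. It expected the lost link between oxygen and vinyl group and the terminal alkene to take something back.

Convention before any energy: what follows is electronic energy at ωB97M-V/def2-TZVP on geometries from B3LYP-D3(BJ)/def2-SVP in the gas phase wherever nothing else is named, with each barrier counted from the reactant at its lowest located minimum. For the climb to the chair the calculation finds a barrier in electronic energy above the reactant at its lowest located minimum at ωB97M-V/def2-TZVP//B3LYP-D3(BJ)/def2-SVP in the gas phase that comes to 30.1 kcal/mol. The blind forecast of 32.0 kcal/mol for the barrier in electronic energy above the reactant at its lowest located minimum at ωB97M-V/def2-TZVP//B3LYP-D3(BJ)/def2-SVP in the gas phase was 1.9 kcal/mol too high, which counts as a hit. On the energy of the whole step, the blind forecast of -18.0 kcal/mol for the reaction energy in electronic energy between the separate, relaxed molecules of the two sides at ωB97M-V/def2-TZVP//B3LYP-D3(BJ)/def2-SVP in the gas phase was 0.8 kcal/mol too high, which counts as a hit.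

Now the kinds of energy. With zero-point energy, going from electronic energy to electronic energy with zero-point energy at B3LYP-D3(BJ)/def2-SVP in the gas phase lowers the barrier, counted from the reactant at its lowest located minimum, by 1.4 kcal/mol. The enthalpy of activation is the enthalpy difference between saddle point and reactant, meaning electronic energy plus zero-point and thermal terms. Here going from electronic energy to enthalpy at B3LYP-D3(BJ)/def2-SVP in the gas phase lowers the barrier, counted from the reactant at its lowest located minimum, by 1.9 kcal/mol. Next comes a barrier in free energy (harmonic, 1 atm) above the reactant at its lowest located minimum at ωB97M-V/def2-TZVP//B3LYP-D3(BJ)/def2-SVP in the gas phase that comes to 30.5 kcal/mol. Treating the low modes after Grimme leaves a barrier in free energy (low modes after Grimme, 1 atm) above the reactant at its lowest located minimum at ωB97M-V/def2-TZVP//B3LYP-D3(BJ)/def2-SVP in the gas phase that comes to 29.8 kcal/mol. At the other standard state I get a barrier in free energy (harmonic, 1 M) above the reactant at its lowest located minimum at ωB97M-V/def2-TZVP//B3LYP-D3(BJ)/def2-SVP in the gas phase that comes to 30.5 kcal/mol.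

Then the levels: keeping the structures of the saddle point and of the minima on both sides as B3LYP-D3(BJ)/def2-SVP gave them, the barrier in electronic energy above the reactant at its lowest located minimum in the gas phase is 24.0 kcal/mol at B3LYP-D3(BJ)/def2-SVP, 28.0 kcal/mol at B3LYP/6-31G(d), 22.8 kcal/mol at B3LYP-D3(BJ)/6-31G(d), 31.1 kcal/mol at M06-2X/def2-TZVP and 30.1 kcal/mol at ωB97M-V/def2-TZVP. Solvent models close the notes. For acetonitrile, going from the gas phase to the SMD (solvation model based on density) continuum model of acetonitrile at B3LYP-D3(BJ)/def2-SVP, in electronic energy, moves the barrier, counted from the reactant at its lowest located minimum, by 0.3 kcal/mol, which counts as about the same. For toluene, going from the gas phase to the SMD (solvation model based on density) continuum model of toluene at B3LYP-D3(BJ)/def2-SVP, in electronic energy, moves the barrier, counted from the reactant at its lowest located minimum, by 0.1 kcal/mol, which counts as about the same.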